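Every bond survives this step, and every atom keeps its partners from start to end. Here is the molecule, drawn alike on both sides:

`C1CCCC[CH:4]1[N:2]([CH3:3])[C:5](=[O:1])[c:6]1cn(Cc2ccc(cc2)-c2cn(nc2)C)c2cccnc21`

We mark C5-N2 as the moving part, the link from the carbonyl carbon to a nitrogen that carries a methyl group, C3, and a cyclohexyl ring through C4.

The motion is a turn around the carbon-nitrogen bond in a tertiary amide. On its other side C5 holds C6, a carbon of a fused bicyclic ring that contains a pyridine nitrogen. Behind the energies and coordinates stands the neural network potential OrbMol v2.

The forecaster, given the kind of step, the drawing and a short note on the start, and no number, reasoned that the electron-rich azaindole on C5 pushed density into the carbonyl, competed with the nitrogen lone pair and weakened the partial double bond, which put the barrier below that of a simple aliphatic amide. The forecaster then judged that the gas phase gave the polar planar form no stabilisation from its surroundings and that crowding at nitrogen strained the planar minimum more than the twisted saddle, and both thoughts pushed the barrier toward the lower end of aryl amides. For the start, the forecaster placed the cyclohexyl beside the small oxygen, with its methine hydrogen tucked towards O1 and the methyl facing the ring. For the end, the forecaster set the cyclohexyl against the flat bicyclic ring near C6, reasoned that this ring had to twist from the carbonyl plane and give up some conjugation, and allowed the pyridine nitrogen only weak relief, which left the end modestly above the start. At the saddle, the forecaster pictured the lone pair leaving conjugation and the nitrogen pyramidalising, with the axis stretching.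

Now we turn to what the calculation found. OrbMol v2 was built to copy ωB97M-V with def2-TZVPD. We start a column of energies on the board. Numbers mean gas-phase electronic energy, measured from the first minimum. From there we write a climb of 14.1 kcal/mol to the saddle point. A single starting conformer lies behind the barrier. The guess of 13.5 kcal/mol for the barrier came out 0.6 kcal/mol too low. We also chalk up a barrier of 10.4 kcal/mol for the way back. The end lies 3.7 kcal/mol above the start. For the end minus the start the forecast came to 1.0 kcal/mol, 2.7 kcal/mol too low.

Next we follow the atoms. In the first minimum C4 stands on the side of O1, and in the second minimum C3 does. The torsion O1-C5-N2-C3 moves from about 160° through 69° at the transition state to about 0°, and the torsion O1-C5-N2-C4 passes from about -5° in the first minimum to -64° at the transition state and to about -150° in the second minimum. At the saddle point both groups on N2 lean toward O1, one on each face of the carbonyl plane. At the saddle point C5-N2 measures 1.43 Å; it is 1.36 Å in the first minimum and 1.37 Å in the second minimum. The guess for the axis at the transition state, 1.44 Å, came out 0.01 Å too long. The total of the bond angles around N2 is 359° in the first minimum, about 340° in the transition state and 355° in the second minimum. In the first minimum C5-O1 is 1.23 Å, at the saddle point 1.21 Å, in the second minimum 1.22 Å, and C5-C6 is 1.49 Å in the first minimum, 1.47 Å at the saddle point and 1.49 Å in the second minimum. The group joined through C5-C6 turns as well, and the group joined through N2-C4 turns as well. Only one of the two paths over the top was followed.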